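The bonds at stake, labels as in `C[C:8](C#N)=[N+:3]=[N-:4].C[CH:5]=[S:6]>>C[C@@:8]1(C#N)[N:3]=[N:4][C@H:5](C)[S:6]1`: C8-S6 forms, N4-C5 forms, C8-N3 drops to a single bond, S6-C5 drops to a single bond. C8 carries the methyl and cyano groups, and C5 carries a methyl group and a hydrogen. The ring of the product holds five atoms: C8, N3, N4, C5 and S6. The step drawn here, read from left to right, is a 1,3-dipolar cycloaddition of a diazo compound to a thiocarbonyl group.

Open questions for me: how high is this step, and can one number stand for it? What happens to that number when the kind of energy changes? And what happens when the level changes on the same structures?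

To pin down the starting point: energies are given in electronic energy at ωB97M-V/def2-TZVP//B3LYP-D3(BJ)/def2-SVP in the gas phase and a barrier is counted from the separated molecules, unless something else is named. The bare number comes first, and the calculation finds a 5.8 kcal/mol barrier in electronic energy above the separated molecules at ωB97M-V/def2-TZVP//B3LYP-D3(BJ)/def2-SVP in the gas phase. Moving along the kinds of energy for the same saddle point, the next entry is a 7.2 kcal/mol barrier in electronic energy with zero-point energy above the separated molecules at ωB97M-V/def2-TZVP//B3LYP-D3(BJ)/def2-SVP in the gas phase. After that I note a 6.5 kcal/mol barrier in enthalpy above the separated molecules at ωB97M-V/def2-TZVP//B3LYP-D3(BJ)/def2-SVP in the gas phase.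

Now the quantity I tend to quote. It is the gap between the transition state and the reactants with the thermal and entropy terms both counted in, and it is the quantity that enters the rate of a step. For this step it comes out as a 20.2 kcal/mol barrier in free energy (harmonic, 1 atm) above the separated molecules at ωB97M-V/def2-TZVP//B3LYP-D3(BJ)/def2-SVP in the gas phase. For scale, going from electronic energy to free energy (harmonic, 1 atm) at B3LYP-D3(BJ)/def2-SVP in the gas phase raises the barrier, counted from the separated molecules, by 14.4 kcal/mol. Changing how the low modes are treated gives a 20.4 kcal/mol barrier in free energy (low modes after Grimme, 1 atm) above the separated molecules at ωB97M-V/def2-TZVP//B3LYP-D3(BJ)/def2-SVP in the gas phase. Changing the standard state gives an 18.3 kcal/mol barrier in free energy (harmonic, 1 M) above the separated molecules at ωB97M-V/def2-TZVP//B3LYP-D3(BJ)/def2-SVP in the gas phase. Making both changes at once gives an 18.5 kcal/mol barrier in free energy (low modes after Grimme, 1 M) above the separated molecules at ωB97M-V/def2-TZVP//B3LYP-D3(BJ)/def2-SVP in the gas phase.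

Next I leave the kind of energy alone and swap the level. Side by side, keeping the structures of the saddle point and of the minima on both sides as B3LYP-D3(BJ)/def2-SVP gave them, the barrier in electronic energy above the separated molecules in the gas phase is 2.3 kcal/mol at B3LYP-D3(BJ)/def2-SVP, 4.6 kcal/mol at B3LYP-D3(BJ)/def2-TZVP, 4.3 kcal/mol at M06-2X/6-31G(d), 8.9 kcal/mol at ωB97X-D/def2-TZVP and 5.8 kcal/mol at ωB97M-V/def2-TZVP. Staying with the functional of the geometry, going from B3LYP-D3(BJ)/def2-SVP to B3LYP-D3(BJ)/def2-TZVP//B3LYP-D3(BJ)/def2-SVP, in electronic energy in the gas phase, raises the barrier, counted from the separated molecules, by 2.3 kcal/mol. Changing functional and basis set, going from B3LYP-D3(BJ)/def2-SVP to M06-2X/6-31G(d)//B3LYP-D3(BJ)/def2-SVP, in electronic energy in the gas phase, raises the barrier, counted from the separated molecules, by 2.0 kcal/mol. The third comparison to write down: going from B3LYP-D3(BJ)/def2-SVP to ωB97X-D/def2-TZVP//B3LYP-D3(BJ)/def2-SVP, in electronic energy in the gas phase, raises the barrier, counted from the separated molecules, by 6.6 kcal/mol.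

Where does the step lead, once the ring is closed? The path has a -21.8 kcal/mol reaction energy in electronic energy between the minima at the two ends of the path at B3LYP-D3(BJ)/def2-SVP in the gas phase. The step shows a -30.4 kcal/mol reaction energy in electronic energy between the minima at the two ends of the path at ωB97M-V/def2-TZVP//B3LYP-D3(BJ)/def2-SVP in the gas phase.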